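`C[N:1]([N:9]=O)[C:5](=O)[NH2:2]`

Let me list the bonds. N2-N9 forms. C5-N2 breaks. N1-N9 breaks. That is the whole job, and I want to see it on the structure.

The starting molecule is `C[N:1]([N:9]=O)[C:5](=O)[NH2:2]`. N1 carries a methyl group, the nitroso nitrogen N9 and the carbonyl carbon C5. C5 carries the amino nitrogen N2. So N1 is the hub, and N9 and N2 hang on two different arms of it.

What has to happen? The nitroso group leaves N1 and lands on N2. The amino group leaves C5 and takes N9 with it. That gives `NN=O`. What stays is `C[N:1]=[C:5]=O`, where N1-C5 rises to a double bond.

Now I trace the reacting atoms round: N1, C5, N2, N9, and back to N1. At the saddle point they form a ring of four atoms. I commit to that picture and move on.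

Next I need an energy, and an energy needs a convention. Here the level is B3LYP-D3(BJ)/def2-SVP in the gas phase and the energies are given in electronic energy, unless something else is named; a barrier is counted from the minimum at the reactant end of the path. The saddle point and the minima on both sides were optimised there. Every other level is a single point on those geometries.

My questions are these. How high is the barrier at the geometry's own level? What do the other levels give for the same saddle point? How much does the number move from level to level, and which way?

I start at home: the calculation gives a barrier of 56.4 kcal/mol in electronic energy above the minimum at the reactant end of the path at B3LYP-D3(BJ)/def2-SVP in the gas phase.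

Then I take the same functional stripped of its dispersion term, and the calculation gives a barrier of 56.0 kcal/mol in electronic energy above the minimum at the reactant end of the path at B3LYP/def2-SVP//B3LYP-D3(BJ)/def2-SVP in the gas phase.

I go on to the next functional, with its own basis set, and the calculation gives a barrier of 56.3 kcal/mol in electronic energy above the minimum at the reactant end of the path at M06-2X/def2-TZVP//B3LYP-D3(BJ)/def2-SVP in the gas phase.

One level is left, and there the calculation gives a barrier of 55.3 kcal/mol in electronic energy above the minimum at the reactant end of the path at ωB97M-V/def2-TZVP//B3LYP-D3(BJ)/def2-SVP in the gas phase.

Now the reaction energies, in the same order of levels. At home the calculation gives a reaction energy of 16.6 kcal/mol in electronic energy between the minima at the two ends of the path at B3LYP-D3(BJ)/def2-SVP in the gas phase. For the plain functional it gives a reaction energy of 15.1 kcal/mol in electronic energy between the minima at the two ends of the path at B3LYP/def2-SVP//B3LYP-D3(BJ)/def2-SVP in the gas phase. Next comes a reaction energy of 15.3 kcal/mol in electronic energy between the minima at the two ends of the path at M06-2X/def2-TZVP//B3LYP-D3(BJ)/def2-SVP in the gas phase. The remaining level yields a reaction energy of 16.0 kcal/mol in electronic energy between the minima at the two ends of the path at ωB97M-V/def2-TZVP//B3LYP-D3(BJ)/def2-SVP in the gas phase.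

Now the shifts of the barrier against the geometry's own level. As for the dispersion term, at B3LYP-D3(BJ)/def2-SVP, in electronic energy, the D3(BJ) dispersion term moves the barrier, counted from the minimum at the reactant end of the path, by 0.5 kcal/mol, which counts as about the same. As for the second functional, going from B3LYP-D3(BJ)/def2-SVP to M06-2X/def2-TZVP//B3LYP-D3(BJ)/def2-SVP, in electronic energy in the gas phase, moves the barrier, counted from the minimum at the reactant end of the path, by 0.2 kcal/mol, which counts as about the same. As for the third, going from B3LYP-D3(BJ)/def2-SVP to ωB97M-V/def2-TZVP//B3LYP-D3(BJ)/def2-SVP, in electronic energy in the gas phase, lowers the barrier, counted from the minimum at the reactant end of the path, by 1.1 kcal/mol.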